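`C[C:5](=O)[O:1]/[CH:3]=[CH:2]\[C:7](c1ccccn1)=[O:4]>>C[C:5](=O)[O:4]/[C:7](c1ccccn1)=[CH:2]\[CH:3]=[O:1]`

`CC(=O)c1ccc([C:7](/[CH:2]=[CH:3]\[O:1][C:5](C)=O)=[O:4])cc1>>CC(=O)c1ccc(/[C:7](=[CH:2]/[CH:3]=[O:1])[O:4][C:5](C)=O)cc1`

Each of the two reactions drawn here, read from left to right, is a 1,5-shift of an acyl group between the two oxygens of an enol ester of a 1,3-dicarbonyl compound.

The 2-pyridyl member and the 4-acetylphenyl member share one reacting frame: a chain of the five atoms O1, C3, C2, C7 and O4, with an acetyl group on O1 whose carbonyl carbon is C5. Each reactant is an enol acetate at one end of that chain, where O1 is joined to C3 and C3 is double-bonded to C2. At the other end it is an aryl ketone, where C7 is double-bonded to O4. C3 and C2 each carry one hydrogen. In both reactions O4-C5 forms and O1-C5 breaks. Along the chain, C3-O1 rises to a double bond and C2-C3 drops to a single bond; C7-C2 rises to a double bond and O4-C7 drops to a single bond.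

The one group that is changed stands on C7, the atom bonded to O4, which gains the new bond to C5. In the 2-pyridyl member it is a pyridine ring joined to C7 through the ring carbon next to the nitrogen. In the 4-acetylphenyl member it is a benzene ring joined to C7 and bearing an acetyl group para to C7. Each product is again an enol acetate: C7 carries its unaltered ring, O4 with the acetyl group, and a double bond to C2, while C3 and O1 form an aldehyde end.

Every barrier below is an electronic energy in the gas phase; at 1.0 kcal/mol or less a gap counts as too close to call; the energies at both levels rest on the geometries optimised at B3LYP-D3(BJ)/def2-SVP; for either member a barrier is the height above the reactant at its lowest located minimum.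

For the 2-pyridyl member the barrier at B3LYP-D3(BJ)/def2-SVP is 14.4 kcal/mol, for the 4-acetylphenyl member it is 13.3 kcal/mol, a gap of 1.1 kcal/mol with the 4-acetylphenyl member as the lower.

The 2-pyridyl member's barrier stands at 17.4 kcal/mol and the 4-acetylphenyl member's at 16.7 kcal/mol at ωB97M-V/def2-TZVP: the two lie 0.7 kcal/mol apart, too close to call.

The 2-pyridyl member's barrier moves by +3.0 kcal/mol from B3LYP-D3(BJ)/def2-SVP to ωB97M-V/def2-TZVP, the 4-acetylphenyl member's by +3.4 kcal/mol; with its sign, as the 4-acetylphenyl member's barrier less the 2-pyridyl member's, the gap reads -1.1 kcal/mol and then -0.7 kcal/mol: a move of 0.4 kcal/mol.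

For the 311 pairs counted in this class, which 235 reactions make up, a gap moves by 0.4 kcal/mol in the median where a barrier moves by 1.9 kcal/mol (sizes alone), and by 0.8 kcal/mol or less in eight pairs of ten; counted over the 175 pairs whose gap is called at B3LYP-D3(BJ)/def2-SVP: the same order at ωB97M-V/def2-TZVP in 146, the other order in none, too close to call in 29; the count holds this pair too.

Turning to a further pair of the class, the gap at ωB97M-V/def2-TZVP is estimated as the gap at B3LYP-D3(BJ)/def2-SVP, plus or minus 0.8 kcal/mol in eight cases of ten; against a gap's 0.4 kcal/mol, a barrier's own median move is 1.9 kcal/mol: twice as much or more; none of these numbers says how accurate either level is.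

The gap of this pair moves by 0.4 kcal/mol, which lies within the 0.8 kcal/mol of eight in ten; and the order that is called at B3LYP-D3(BJ)/def2-SVP cannot be called at ωB97M-V/def2-TZVP.

How often such an estimate holds was counted on some computed cases of the class; for further cases it may hold less often.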